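I have one step in front of me: `C(CCCC(=O)/[CH:6]=[CH:1]/C=C/C#CC#CCCCO)C.[CH:7]1[CH:3]=[CH:2]C[CH:4]=1>>C1[C@H:4]2[CH:7]=[CH:3][C@@H:2]1[C@H:6](C(CCCCC)=O)[C@H:1]2/C=C/C#CC#CCCCO`.

The forecaster thought that the ketone on C6 would matter most. It reasoned that the ketone would leave the double bond C6-C1 electron-poor. It reasoned that the highest filled orbital of the diene would therefore mainly meet the lowest empty orbital of the substrate. The forecaster thought that this empty orbital would have its largest coefficient on C1, the carbon beta to the carbonyl. It expected C1-C4 to be the shorter forming bond for that reason. The forecaster also thought about the long chain on C1. It reasoned that this conjugated chain would act as an acceptor too and would work partly against the ketone. The forecaster concluded that the transition state would stay unbalanced, with C1-C4 the shorter bond and C6-C2 the longer.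

The forecaster then reasoned toward the barrier. It thought of the unactivated parent reaction of cyclopentadiene with ethylene as its reference. It expected one ketone to lower that barrier substantially. The forecaster argued that a diene locked in the reactive shape would be especially reactive. It expected dispersion between the two partners in the gas phase to help as well. It thought that substitution at C1 and the loss of extended conjugation would raise the barrier slightly. The forecaster concluded that these effects would give one definite figure for the barrier.

The reaction is a Diels-Alder reaction.

I turn to the calculation.

The neural network potential OrbMol v2 yielded both energies and geometries. The potential was fitted to ωB97M-V with def2-TZVPD. Energies and geometries both carry a correction from a small network taught on similar steps at the potential's target DFT level.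

The measure is gas-phase electronic energy, from the separate molecules.

The barrier comes before anything else. The climb comes out as an activation barrier of 14.1 kcal/mol. The path was followed from a single initial conformer.

The blind forecast of 12.0 kcal/mol for the barrier came out 2.1 kcal/mol too low.

For the two sides of the step I note a reaction energy that comes to -24.5 kcal/mol between the separated, relaxed molecules of the two sides.

Now I look at the saddle point itself. Charges and Wiberg bond orders stem from GFN2-xTB.

On the substrate side I read a bond order of 1.39 for C6-C1 in the transition structure. On the cyclopentadiene side I read a bond order of 1.45 for C4-C7, a bond order of 1.40 for C7-C3 and a bond order of 1.48 for C3-C2. The two new bonds show a bond order of 0.35 for C1-C4 and a bond order of 0.28 for C6-C2.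

Distances remain. I take C1-C4 on its own. The optimised structure has a C1-C4 length of 2.13 Å at the saddle point; beside it I put C1-C4 at 1.57 Å at the path's product end.

The blind forecast of 2.12 Å for C1-C4 at the saddle point turned out 0.01 Å too short.

For the other new bond I write down C6-C2 at 2.27 Å at the saddle point, next to C6-C2 at 1.56 Å at the end of the path.

As to this second distance, the blind forecast of 2.42 Å for C6-C2 in the transition structure proved 0.15 Å too long. The carbonyl group on the alkene lies under the diene (endo), and the other approach is not told here.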